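What is in this drawing, atom by atom, and which bonds differ between its left and right sides?

Start with the groups on the reacting atoms, as the drawing has them: `O=[C:5]1[CH2:7]/[C:8](=C\c2ccoc2)[O:9]1>>O=[C:5]=[O:9].C(c1ccoc1)=[C:8]=[CH2:7]`. As drawn, from left to right, this step is a loss of carbon dioxide from a 4-alkylidene beta-lactone to an allene.

On the left stands one molecule, built on a ring of four atoms. C5 is a carbonyl carbon: it carries an oxygen outside the ring by a double bond, and its ring neighbours are C7 and O9. C7 is a methylene group, bonded to C5 and C8. C8 carries a double bond to a carbon outside the ring, which has one hydrogen and bears a furan ring through that ring's beta carbon. O9 is the ring oxygen, bonded to C5 and C8. On the right stand two molecules: carbon dioxide, made up of C5, O9 and the carbonyl oxygen, and the allene, whose central carbon is C8, with C7 as its methylene end and the furan-bearing carbon as its other end. Two bonds break, C7-C5 and O9-C8. No bond joins two atoms that were unbonded on the left. C7-C8 rises to a double bond, and C5-O9 rises to a double bond.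

Both levels are run on one set of geometries, from B3LYP-D3(BJ)/def2-SVP; each reaction energy is taken between the separate, relaxed molecules of the two sides; the energies are electronic, in the gas phase. At B3LYP-D3(BJ)/def2-SVP this step's reaction energy is 1.1 kcal/mol; at B3LYP-D3(BJ)/def2-TZVP it is -4.7 kcal/mol: the reaction energy shifts by -5.8 kcal/mol; the two levels give the reaction energy opposite signs. Within the class, over 60 counted steps, the shift has a median of -6.2 kcal/mol, eight of ten from -7.3 kcal/mol to -5.8 kcal/mol; this step, one of those counted, lies at the upper end of that span. For a further step in this class, take 6.2 kcal/mol off the value at B3LYP-D3(BJ)/def2-SVP, and the result estimates its reaction energy at B3LYP-D3(BJ)/def2-TZVP, usually to within 1.1 kcal/mol, as far as that span reaches from the median; the margin tells how well the one level can stand in for the other in this class, not how accurate either is. For this step the rule yields 1.1 kcal/mol less 6.2 kcal/mol, that is -5.1 kcal/mol; at B3LYP-D3(BJ)/def2-TZVP the calculation gives -4.7 kcal/mol; 0.4 kcal/mol apart, inside the margin.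

How often such an estimate holds was counted on some computed cases of the class; for further cases it may hold less often.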